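`C[C:3]([O:6][CH2:1][C:9](C1CC1)=[CH2:2])=[S:5]`

S5-C2 has to form and O6-C1 has to break on the way through `C[C:3]([O:6][CH2:1][C:9](C1CC1)=[CH2:2])=[S:5]>>C[C:3](=[O:6])[S:5][CH2:2][C:9](C1CC1)=[CH2:1]`. The step drawn here, read from left to right, is a [3,3] rearrangement of an O-allylic thiono compound to the S-allylic thiolo compound, drawn as one step.

In the reactant, `[CH2:2]=[C:9]([CH2:1][O:6][C:3](C)=[S:5])C1CC1`, C3 carries a methyl group and is joined to S5 by a double bond and to O6 by a single bond. O6 is bonded to the methylene carbon C1, C1 is joined to C9 by a single bond, and C9 is joined to the methylene end C2 by a double bond. C9 also bears a cyclopropyl group, a three-membered ring whose bonds are drawn alike on both sides. The six atoms S5, C3, O6, C1, C9 and C2 thus form one chain, and the gap to be closed lies between its two ends, S5 and C2.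

In the product, `[CH2:1]=[C:9]([CH2:2][S:5][C:3](C)=[O:6])C1CC1`, S5 is bonded to C3 and to C2, and O6 is bonded to C3 alone. C3-O6 rises to a double bond and S5-C3 drops to a single bond. At the other end of the chain, C1-C9 rises to a double bond and C9-C2 drops to a single bond. The unit C1, C9, C2 is attached through C1 in the reactant and through C2 in the product, so C1 becomes the methylene end of the new double bond.

Two quantities describe the way from one structure to the other: bond order and energy. By bond order is meant the Wiberg bond order in the IAO basis, by charge the IAO charge. Unless something else is named, barriers are counted from the minimum at the reactant end of the path and given in electronic energy, in the gas phase, at B3LYP-D3(BJ)/def2-SVP.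

Where along the path does the transition state lie? 37% of the stretch of the path in which the bonds change lies before the transition state. What lengths and bond orders do S5-C2 and O6-C1 have there? The point at 37% of the stretch of the path in which the bonds change has an electronic energy at B3LYP-D3(BJ)/def2-SVP in the gas phase of 27.7 kcal/mol above the minimum at the reactant end of the path, with 2.56 Å for S5-C2 (bond order 0.32), 1.89 Å for O6-C1 (0.44). Early or late is judged here by the bond orders: on average the two forming and breaking bonds have come 42% of their way at the transition state (early under 40%, late over 60%), which makes it central; the place on the way, in per cent of the stretch, is a second measure.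

How high is the barrier? The calculation assigns the step a barrier of 27.7 kcal/mol above the minimum at the reactant end of the path, in electronic energy at B3LYP-D3(BJ)/def2-SVP in the gas phase. Beside it stands a barrier of 33.2 kcal/mol above the minimum at the reactant end of the path, in electronic energy at ωB97M-V/def2-TZVP//B3LYP-D3(BJ)/def2-SVP in the gas phase. The path runs in one stage.

Then the eye returns to S5-C2 and O6-C1. The point at 96% of the stretch of the path in which the bonds change has an electronic energy at B3LYP-D3(BJ)/def2-SVP in the gas phase of 5.7 kcal/mol above the minimum at the reactant end of the path, with 2.01 Å for S5-C2 (bond order 0.89), 2.45 Å for O6-C1 (0.03). The path goes on beyond the point at 96% of that stretch: the energy there is still 17.1 kcal/mol above the minimum at the product end of the path. The step has a reaction energy of -11.4 kcal/mol between the minima at the two ends of the path, in electronic energy at B3LYP-D3(BJ)/def2-SVP in the gas phase.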